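`Fc1cc(F)cc([CH2:6][OH:5])c1.C/[CH:3]=[N:7]/C>>Fc1cc(F)cc([CH:6]=[O:5])c1.C[CH2:3][NH:7]C`

`FC(F)[CH2:6][OH:5].C/[CH:3]=[N:7]/C>>FC(F)[CH:6]=[O:5].C[CH2:3][NH:7]C`

Read from left to right, both reactions drawn here are of one class: each is an uncatalysed transfer of two hydrogens from an alcohol to an imine.

The 3,5-difluorophenyl member and the difluoromethyl member share one imine, `C/[CH:3]=[N:7]/C`, whose C3 carries a methyl group and one hydrogen and whose N7 carries a methyl group. They also share the reacting core of the alcohol: C6 bears O5, O5 bears H5, and H6 is one of the two hydrogens on C6. In each reaction, two bonds form and two break: H6-C3 forms and H5-N7 forms; H6-C6 breaks and O5-H5 breaks. C6-O5 rises to a double bond, and C3-N7 drops to a single bond. The alcohol of the 3,5-difluorophenyl member is `[OH:5][CH2:6]c1cc(F)cc(F)c1`, and that of the difluoromethyl member is `[OH:5][CH2:6]C(F)F`. The one group that is changed stands directly on C6, an atom that loses a bond. In the 3,5-difluorophenyl member, it is a benzene ring joined to C6 through one ring carbon, with fluorines on both ring carbons meta to that junction. In the difluoromethyl member, it is a single carbon joined to C6 that bears two fluorines and one hydrogen. Each reaction gives the secondary amine `CCNC`. The aldehyde is `[O:5]=[CH:6]c1cc(F)cc(F)c1` in the 3,5-difluorophenyl member and `[O:5]=[CH:6]C(F)F` in the difluoromethyl member, with the changed group still on C6.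

The level B3LYP-D3(BJ)/def2-SVP and the gas phase apply to every barrier here; gaps of 1.0 kcal/mol or less are left uncalled; the zero of both barriers is the separated molecules; one set of geometries, from B3LYP-D3(BJ)/def2-SVP, serves both kinds of energy, and the harmonic frequencies come from there too; a free energy here means 298.15 K and an ideal gas at 1 atm for every molecule; the free energy, unlike the electronic energy, counts that two separate molecules give up free motion to reach one saddle point.

In electronic energy the calculation gives 16.0 kcal/mol for the 3,5-difluorophenyl member and 17.1 kcal/mol for the difluoromethyl member: the 3,5-difluorophenyl member has the lower barrier, by 1.1 kcal/mol.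

For the 3,5-difluorophenyl member the barrier in free energy is 26.5 kcal/mol, for the difluoromethyl member it is 28.3 kcal/mol; between the two lies a gap of 1.8 kcal/mol, the 3,5-difluorophenyl member being the lower.

The change from electronic energy to free energy moves the 3,5-difluorophenyl member's barrier by +10.5 kcal/mol and the difluoromethyl member's by +11.2 kcal/mol: the gap (the difluoromethyl member's barrier less the 3,5-difluorophenyl member's) goes from +1.1 kcal/mol to +1.8 kcal/mol and so moves by 0.7 kcal/mol.

Over 192 counted pairs, made of 189 reactions of this class, a barrier's move has a median size of 10.4 kcal/mol, a gap's move one of 0.4 kcal/mol, and eight of ten gaps move by no more than 1.0 kcal/mol; where the gap is called in electronic energy, in 103 pairs, the order holds in free energy in 88, turns in none and is too close to call in 15; this pair is one of those counted.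

Where a further pair of the class comes in, the estimate of the gap in free energy is the gap in electronic energy, to within 1.0 kcal/mol in eight cases of ten; the barriers themselves move at least twice as far: 10.4 kcal/mol in the median against 0.4 kcal/mol; how true the harmonic treatment is lies outside these numbers.

With 0.7 kcal/mol, the move of this pair's gap lies within the allowance of 1.0 kcal/mol; the order of the two holds, with the 3,5-difluorophenyl member the lower in electronic energy as in free energy.

How often such an estimate holds was counted on some computed cases of the class; for further cases it may hold less often.

With the geometries unchanged, a better level, ωB97M-V/def2-TZVP, gives electronic barriers of 26.3 kcal/mol for the 3,5-difluorophenyl member and 28.2 kcal/mol for the difluoromethyl member.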